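`COC(OC)[C:9]1=[CH:2][CH:6]=[CH:7][CH2:1][S:10](=O)(=O)[CH2:8]1`

On the sulfur S10 of the reactant sit two oxygens and two methylene carbons, C1 and C8. C8 has C9 as its other neighbour, and C9 carries a carbon bearing two methoxy groups and one hydrogen. C1 has C7 as its other neighbour, and C7 bears one hydrogen and no other group. The reaction as drawn is `COC(OC)[C:9]1=[CH:2][CH:6]=[CH:7][CH2:1][S:10](=O)(=O)[CH2:8]1>>COC(OC)[C:9](/[CH:2]=[CH:6]\[CH:7]=[CH2:1])=[CH2:8].O=[S:10]=O`. The step drawn here, read from left to right, is a cheletropic loss of sulfur dioxide from a 2,7-dihydrothiepine 1,1-dioxide to a hexa-1,3,5-triene whose middle double bond is cis along the chain. The reactant is a seven-membered ring of C9, C2, C6, C7, C1, S10 and C8, drawn with double bonds at C2-C9 and C7-C6. Two bonds break, C1-S10 and C8-S10, and S10 leaves with its two oxygens as sulfur dioxide. Along the carbon chain, C1-C7 rises to a double bond, C7-C6 drops to a single bond, C6-C2 rises to a double bond, C2-C9 drops to a single bond and C9-C8 rises to a double bond. C1 and C8 end as the two terminal methylene carbons of the triene, with the dimethoxymethyl group a branch on C9. Electronic energies in the gas phase, barriers from the reactant at its lowest located minimum; both levels on geometries from B3LYP-D3(BJ)/def2-SVP. This step's barrier is 19.8 kcal/mol at B3LYP-D3(BJ)/def2-SVP and 36.2 kcal/mol at ωB97M-V/def2-TZVP: it moves by +16.4 kcal/mol. That move has a median of +16.9 kcal/mol in its class (109 steps computed alike) and runs from +16.1 kcal/mol to +17.3 kcal/mol in eight of ten: this step lies inside that span. The barrier at ωB97M-V/def2-TZVP of a next step computed alike is estimated by its barrier at B3LYP-D3(BJ)/def2-SVP with the class's median added, give or take 0.8 kcal/mol: of the steps counted, eight of ten or more bear that out. Left as it stands, this step's 19.8 kcal/mol at B3LYP-D3(BJ)/def2-SVP lies 16.4 kcal/mol from its barrier at ωB97M-V/def2-TZVP; the sum with the median, 36.7 kcal/mol, is 0.5 kcal/mol off, within the allowance. The 109 steps counted include this step.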